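The question is which bonds change in the step `c1(ccccc1)-n1c(-c2[c:6]c(OC[CH:9]=[CH2:8])c(c(c2)O)O)nnc1SCC(O)=O>>OC(CSc1nnc(n1-c1ccccc1)-c1[c:6]2c(c(c(O)c1)O)OC[C@H:9]2[CH2:8])=O`, how long they are at the saddle point, and how high its barrier is.

In the reactant, C6 is a ring carbon with an unpaired electron. Of its two ring neighbours, one carries the triazole ring and the other carries the allyloxy oxygen. That oxygen is joined through a methylene group to C9, and C9 is double-bonded to the terminal carbon C8. Two hydroxy groups stand on the next ring carbons, and the triazole bears a phenyl group and a sulfur-linked acetic acid chain. In the product, C9-C6 is a new bond, C8-C9 falls to a single bond, and C8 is a methylene group with the unpaired electron, attached to the new ring at C9. As drawn, the step is a five-membered ring closure by an aryl radical on an allyl group.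

How long is the forming bond at the saddle point? The optimised structure has a C9-C6 distance of 2.38 Å at the transition state, and the product has a C9-C6 length of 1.52 Å at the product end of the path. What of the double bond on the allyl group? The computation finds C8-C9 at 1.32 Å at the start of the path, then C8-C9 at 1.34 Å at the transition state, then C8-C9 at 1.48 Å in the path's last minimum.

How large is the barrier, and where does the step finish? The source of geometries and energies is the neural network potential OrbMol v2. For the energies, barriers count from the minimum on the reactant side, in gas-phase free energy (low modes after Grimme, at 298 K and 1 atm). The ring closure comes out with a 2.3 kcal/mol barrier. The calculation places the step at a -34.9 kcal/mol reaction energy, between the minima at either end. The path was followed from a single initial conformer. The potential approximates ωB97M-V with def2-TZVPD.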